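Start on the left and ask what sits on the reacting atoms: `C[Si:9](C)(C)[C:4](c1ccc(C(F)(F)F)cc1)=[O:5]`. C4 is a carbonyl carbon, double-bonded to O5, and it carries two further groups. One is a trimethylsilyl group, joined to C4 through Si9. The other is a benzene ring, which bears a trifluoromethyl group para to C4. What does O5 carry? It is bonded to C4 alone. And Si9? It has four bonds: three to methyl groups and one to C4. Now the right side: `C[Si:9](C)(C)[O:5][C:4]c1ccc(C(F)(F)F)cc1`. The step drawn here, read from left to right, is a 1,2-shift of silicon from carbon to oxygen in an acylsilane.

Does any atom enter or leave? Both sides hold the same atoms and neither shows a formal charge, so this is one molecule rearranging. Which atoms take part? Read the two drawings against each other and three atoms stand out: C4, O5 and Si9. How many bonds change among them? Three. Si9-C4 breaks, so silicon parts from the carbon that held it. Si9-O5 forms, so silicon is now attached to the oxygen. C4-O5 drops to a single bond. What stays as it was? The three methyl groups remain on Si9, the benzene ring remains on C4, and the trifluoromethyl group remains on that ring. So what is new in the product? It has the Si9-O5 bond, and O5 now links Si9 to C4. C4 bears two groups, O5 and the benzene ring, and as drawn it is a carbene carbon.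

Counted from the reactant at its lowest located minimum; in this class one molecule passes through the saddle point; all at B3LYP-D3(BJ)/def2-SVP in the gas phase, the geometries and harmonic frequencies too. Added here is the change in zero-point energy, the energy that a molecule's vibrations keep even at absolute zero. This reaction's barrier: 35.8 kcal/mol in electronic energy, 34.8 kcal/mol with zero-point energy; the correction is -1.0 kcal/mol. Four in five of 81 counted reactions of the class show a correction from -1.1 kcal/mol to -0.4 kcal/mol, median -0.7 kcal/mol. What to try on a further reaction of the class: take off 0.7 kcal/mol, allow a margin of 0.4 kcal/mol; at least four cases in five stayed inside that. 35.8 kcal/mol less 0.7 kcal/mol leaves 35.1 kcal/mol; computed: 34.8 kcal/mol; the gap, 0.3 kcal/mol, lies inside the margin.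

How often such an estimate holds was counted on some computed cases of the class; for further cases it may hold less often.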